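The forecaster thought first of a ring contraction, in which a five-membered ring would give way to a three-membered one. The drawn structures show as much. The reactant `C=[C:3]1C[C:7](C)=[C:5](N)[O:8]1` is a five-membered ring that holds O8, with a methylene group outside the ring on C3, a methyl group on C7 and an amino group on C5. The product `C=[C:3]1C[C:7]1(C)[C:5](N)=[O:8]` is a three-membered carbon ring that keeps the methylene group on C3, and C7 now bears both the methyl group and an amide group. Between the two pictures C3-C7 forms and C3-O8 breaks. C5-O8 rises to a double bond, and C5-C7 drops to a single bond. The four reacting atoms C3, C7, C5 and O8 make up a ring of four at the transition state.

The forecaster reasoned that the amino group on C5 should push C7 toward C3 and should steady the negative charge building on O8. It reasoned that positive charge on C3 would find no good support on a carbon that carries the methylene group, so that the barrier should be a demanding one. The forecaster judged the three-membered product to be costly and the five-membered reactant to be comfortable. It concluded that the transition state should be late, with the new carbon-carbon bond expected to be largely made and the carbon-oxygen bond expected to be largely gone. For the height the forecaster thought of thermal ring rearrangements that would have no radical or ionic help. It expected the forming bond to be slightly the longer of the two.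

Now to the saddle point itself. The calculation gives 2.07 Å for C3-C7 and 2.12 Å for C3-O8 at the transition state. For what comes next, the charges are IAO charges and the bond orders are of Wiberg's kind, in the IAO basis, at B3LYP-D3(BJ)/def2-SVP on the data set's geometries. At the saddle point the calculation finds C3-C7 with a bond order of 0.38 at the transition state and C3-O8 with a bond order of 0.29. The two bonds that only change their order appear as C5-O8 with a bond order of 1.39 and C5-C7 with a bond order of 1.25. On how far each has come: C3-C7 has made 40% of its change in bond order, and C3-O8 has made 73% of its change in bond order. At the transition state, C3-O8 is further along than C3-C7. As a single figure, on average the two forming and breaking bonds stand at 56% of their change in bond order at the transition state. The charge picture that the calculation gives has a charge of 0.20 e on C3, a charge of -0.52 e on O8 and a charge of -0.16 e on C7.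

The next question is how high the saddle point stands. For the energies, the level is B3LYP-D3/TZVP in the gas phase and the energies are given in electronic energy, unless something else is named; a barrier is counted from the reactant as the data set optimised it on its own. The energies are the RGD1 data set's own, at B3LYP-D3/TZVP; the set assigned the saddle point to this reaction with a trained classifier and reports no path followed from it at a DFT level; bond orders and charges are ours, at B3LYP-D3(BJ)/def2-SVP on the data set's geometries. The calculation gives a barrier of 56.5 kcal/mol in electronic energy at B3LYP-D3/TZVP in the gas phase (above the reactant as the data set optimised it on its own). Between the two sides it gives a reaction energy of 2.2 kcal/mol in electronic energy at B3LYP-D3/TZVP in the gas phase (between the molecules of the two sides, each as the data set optimised it on its own). For the way back it gives a reverse barrier of 54.2 kcal/mol in electronic energy at B3LYP-D3/TZVP in the gas phase (above the product as the data set optimised it on its own).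

That leaves the guesses, one at a time. On the forming bond: the blind forecast of 2.12 Å for C3-C7 at the transition state came out 0.05 Å too long, which counts as a hit. On the breaking bond: the forecast of 2.08 Å for C3-O8 came out 0.04 Å too short, which counts as a hit. On the look of the saddle point: the blind forecast that the transition state would be late does not hold: the transition state is central. On the height: the blind forecast of 43.0 kcal/mol for the barrier in electronic energy at B3LYP-D3/TZVP in the gas phase (above the reactant as the data set optimised it on its own) came out 13.5 kcal/mol too low.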